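What the forecaster could see was the pair of drawn structures, the product, and the list of bonds that change; what it lacked was every computed length, bond order and energy. The reaction is `C/[CH:2]=[CH:9]/[CH:6]=[CH:1]/C#N.N#C[CH:4]=[CH2:8]>>C[C@H:2]1[CH:9]=[CH:6][C@@H:1](C#N)[CH2:8][C@@H:4]1C#N`, and partner A is `C/[CH:2]=[CH:9]/[CH:6]=[CH:1]/C#N`, which bears C1, C2, C6 and C9, and partner B is `[CH2:8]=[CH:4]C#N`, which bears C4 and C8. As drawn, C2 bears a methyl group and C1 a cyano group, while C4 bears a cyano group and C8 is a methylene end. The bonds C2-C4 and C1-C8 form, and a six-membered ring is the result.

The forecaster reasoned that both molecules carry a cyano group and that the polarization between them should therefore be weak. It expected the exo arrangement to offer no further stabilizing contact. From these points the forecaster concluded that the barrier would lie above that of an unsubstituted diene with the same alkene. On the two new bonds, the forecaster argued that the carbon bearing the cyano group would be the less reactive end of the alkene, and that the methylene end should carry the larger orbital lobe. It also thought that the methyl group and the cyano group would get in each other's way where they meet. The bond to the methylene end was therefore expected to be the shorter of the two at the saddle point. The forecaster judged that both separations would lie between a single bond and a van der Waals contact, and that the diene would be only partly reshaped toward the ring. It therefore guessed a central transition state.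

The geometry comes first. The reacting atoms form a ring of six atoms at the exo saddle point, which carries a single imaginary frequency of 483i cm-1, and the path runs in one stage. The optimised structure has a C2-C4 distance of 2.35 Å at the transition state. The forecast of 2.45 Å for C2-C4 was 0.10 Å too long, which counts as a hit. For the other new bond the calculation finds a C1-C8 distance of 2.13 Å. On this second separation, the forecast of 2.20 Å for C1-C8 was 0.07 Å too long, which counts as a hit.

The next question is what the climb to this geometry costs. As a convention for what comes next, energies are given in electronic energy at ωB97M-V/def2-TZVP//B3LYP-D3(BJ)/def2-SVP in the gas phase, unless something else is named, and a barrier is counted from the separated molecules. The choice of functional and basis set can be gauged on fixed structures: keeping the structures of the saddle point and of the minima on both sides as B3LYP-D3(BJ)/def2-SVP gave them, the barrier in electronic energy above the separated molecules in the gas phase is 13.9 kcal/mol at B3LYP-D3(BJ)/def2-SVP, 23.5 kcal/mol at B3LYP/6-31G(d), 17.1 kcal/mol at B3LYP-D3(BJ)/def2-TZVP, 11.8 kcal/mol at PBE0-D3(BJ)/def2-SVP and 19.5 kcal/mol at ωB97M-V/def2-TZVP. A split of one of these values into its parts is available as well: the 20.4 kcal/mol of electronic energy to distort partner A, the 10.2 kcal/mol of electronic energy to distort partner B and the electronic interaction energy of -16.7 kcal/mol between them add up to the barrier of 13.9 kcal/mol in electronic energy above the separated molecules at B3LYP-D3(BJ)/def2-SVP in the gas phase. The continuum models were also tried, and going from the gas phase to the SMD (solvation model based on density) continuum model of acetonitrile at B3LYP-D3(BJ)/def2-SVP, in electronic energy, moves the barrier, counted from the separated molecules, by 0.2 kcal/mol, which counts as about the same. The value that the verdict addresses is a barrier in electronic energy above the separated molecules at ωB97M-V/def2-TZVP//B3LYP-D3(BJ)/def2-SVP in the gas phase that comes to 19.5 kcal/mol. The blind forecast of 26.0 kcal/mol for the barrier in electronic energy above the separated molecules at ωB97M-V/def2-TZVP//B3LYP-D3(BJ)/def2-SVP in the gas phase was 6.5 kcal/mol too high. Beyond the saddle point the computed profile ends at a reaction energy of -42.6 kcal/mol in electronic energy between the separate, relaxed molecules of the two sides at ωB97M-V/def2-TZVP//B3LYP-D3(BJ)/def2-SVP in the gas phase.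

There remains the question of where along the change in bonding the saddle point stands. For this, the bond orders are of Wiberg's kind, in the IAO basis and the charges are IAO charges, at B3LYP-D3(BJ)/def2-SVP. Among the new bonds, C2-C4 stands at 32% of its change in bond order at the transition state, and C1-C8 stands at 44% of its change in bond order. In the computed bond orders, on average the two forming bonds stand at 38% of their change in bond order. Regarding the position of the saddle point, the blind forecast that the transition state would be central does not hold: the transition state is early.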